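A: Every bond stays in place through the step, and the start and end of each molecule share a single drawing.

B: We have `[OH:3][c:7]1cc(c[c:2]([c:4]1-[c:6]1[c:1](-[c:9]2ccc(OC)cc2)cn[nH:10]1)[O:5]C)OC`, case A, turning at C6-C4, and `c1c(cc[c:17](-[n:18]2nc(-c3ccccc3)[cH:16][c:14]2-[c:13]2[c:12]([O:11]C)c(c(OC)c[c:15]2O)OC)c1)OC`, case B, turning at C14-C13.

A: In each the step is a turn about the bond linking two aromatic rings, through the plane.

B: Both axes join a five-membered ring with two adjacent nitrogen atoms to a six-membered carbon ring.

A: Both energies and geometries were produced by a neural network potential, OrbMol v2.

B: Start from the drawings, then. What flanks each axis?

A: Next to the axis of case A, N10 bears a hydrogen, C1 bears an aryl ring, C2 bears a methoxy group and C7 bears a hydroxy group.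

B: Around C14-C13 of case B, N18 bears an aryl ring, C16 bears a hydrogen, C15 bears a hydroxy group and C12 bears a methoxy group.

A: The six-membered flanks read alike. On the five-membered side, the aryl ring sits on carbon in case A and on nitrogen in case B.

B: Take case A first. Which atoms meet in the plane?

A: At the transition state C1 of case A faces C2 and N10 faces C7.

B: And the angle between the rings?

A: The twist of one ring against the other of case A moves from about 45° through 1° at the saddle to about 50°. The dihedral angle C1-C6-C4-C7 of case A measures 179° in the transition structure.

B: Which contacts mark the passage?

A: Where C1 of case A passes C2, C9···O5 closes to 2.60 Å at the transition state. Where N10 of case A passes C7, the nearest approach is H10···O3 at 1.89 Å.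

B: Does the axis bond itself change?

A: C6-C4 of case A reads 1.49 Å in the transition state, against 1.47 Å in the first minimum and 1.47 Å in the second minimum. The angle C1-C6-C4 of case A reads 137° at the saddle point, against 131° in the first minimum and 131° in the second minimum.

B: Does anything else move?

A: C9-C1 of case A turns as well on the way.

B: The potential aims to copy ωB97M-V/def2-TZVPD.

A: Now case B, read the same way.

B: Going through the plane brings N18 of case B past C12 and C16 past C15. In both molecules, then, the aryl-bearing atom meets the methoxy-bearing atom on one edge.

A: The twist of one ring against the other of case B moves from about 65° through 3° in the transition structure to about 60°. On the edge where N18 of case B faces C12, the closest contact at the transition state is C17···O11 at 2.62 Å.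

B: And the neighbouring ring?

A: The group joined through C17-N18 of case B turns as well.

B: On to the energies.

A: Numbers mean gas-phase electronic energy, measured from the starting form.

B: The first path climbs over a 6.7 kcal/mol barrier for case A, and the second path crosses a saddle point 15.4 kcal/mol above the start for case B.

A: One starting conformer of each molecule was followed.

B: How do the two ends compare?

A: The end minus the start of case A is 0.1 kcal/mol, too little to call one the lower. The end of case B lies at 0.3 kcal/mol against the start, which counts as level.

B: From case A to case B the barrier goes up by 8.7 kcal/mol.

A: Away from the axis, the six-membered ring of case B holds two further methoxy groups beyond C12, and that of case A holds one beyond C2.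

B: These are different molecules, so a gap in barrier need not come from the axis alone.

A: Our comparison stays with these two paths, then.

B: Each molecule has a single located saddle point here, and more may exist.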